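We start at the board with the drawn reactant, `[CH2:6]=[C:1](/[CH:2]=[CH:5]\[CH:4]=[CH:3]/[CH3:9])O[Si](C)(C)C`. Reading along the chain, C6 is a terminal methylene carbon on C1, and C1 also bears the trimethylsilyloxy group. From C1 the chain runs on through C2, C5, C4 and C3, with double bonds at C5-C2 and C3-C4, and it ends in the methyl carbon C9 on C3. Both of these double bonds are drawn cis. On both paths H9 leaves the methyl carbon: the H9-C9 bond breaks, C9-C3 rises to a double bond, C3-C4 drops to a single bond, C4-C5 rises to a double bond and C5-C2 drops to a single bond. The paths part at the receiving carbon. On the one-five hydrogen shift the H9-C2 bond forms and the methylene end at C6 stays as drawn, giving `[CH2:9]=[CH:3]/[CH:4]=[CH:5]\[CH2:2]C(=C)O[Si](C)(C)C`. On the one-seven hydrogen shift the H9-C6 bond forms, C2-C1 rises to a double bond and C1-C6 drops to a single bond, giving `C=C/C=C\C=C(/C)O[Si](C)(C)C`.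

The forecaster reasoned that the one-five shift would pull the silyl enol ether out of conjugation with the diene. It reasoned that the transition state of that path would lose some delocalization. The forecaster pictured the cis chain coiling so that C6 and C9 would approach each other. The forecaster expected that the one-seven transition state would inherit delocalization over the whole chain, and it expected a pull toward the conjugated product. The forecaster expected that the one-seven shift would have the lower barrier, and it guessed a definite gap.

For the energies, unless something else is named, an energy here is an electronic energy at ωB97M-V/def2-TZVP on geometries from B3LYP-D3(BJ)/def2-SVP in the gas phase, and a barrier is counted from the reactant at its lowest located minimum. Concerning the order of the two paths, the blind forecast that the one-seven hydrogen shift to EZ-alkenes path would have the lower barrier holds: the barrier in electronic energy above the reactant at its lowest located minimum at ωB97M-V/def2-TZVP//B3LYP-D3(BJ)/def2-SVP in the gas phase on the one-five hydrogen shift to Z-alkene path, 40.7 kcal/mol, is higher than that on the one-seven hydrogen shift to EZ-alkenes path, 27.6 kcal/mol. The blind forecast of 7.0 kcal/mol for the gap by which the one-seven hydrogen shift to EZ-alkenes path would lie below the other, both barriers taken in electronic energy above the reactant at its lowest located minimum at ωB97M-V/def2-TZVP//B3LYP-D3(BJ)/def2-SVP in the gas phase, came out 6.1 kcal/mol too small.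

Now we follow each path to its saddle point. By bond order is meant the Wiberg bond order in the IAO basis, by charge the IAO charge, at B3LYP-D3(BJ)/def2-SVP. On the one-five path we watch H9 between C9 and C2: H9-C2 stands at 47% of its change in bond order at the transition state of the one-five hydrogen shift to Z-alkene path. H9-C9 and H9-C2 are about equally far along at the transition state of the one-five hydrogen shift to Z-alkene path. On the one-seven path we watch H9 between C9 and C6: H9-C6 stands at 47% of its change in bond order at the transition state of the one-seven hydrogen shift to EZ-alkenes path. H9-C9 and H9-C6 are about equally far along at the transition state of the one-seven hydrogen shift to EZ-alkenes path. As for where each saddle point lies along its path, the transition state is central in both paths.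

Setting the two barriers side by side, the one-seven hydrogen shift to EZ-alkenes path is favoured over the one-five hydrogen shift to Z-alkene path, of the paths computed, and the barrier in electronic energy above the reactant at its lowest located minimum at ωB97M-V/def2-TZVP//B3LYP-D3(BJ)/def2-SVP in the gas phase of the one-seven hydrogen shift to EZ-alkenes path lies 13.1 kcal/mol below that of the one-five hydrogen shift to Z-alkene path.

Next we compare the two saddle points at the departing end. The two paths are about the same in the share of its change in bond order that H9-C9 has made, the charge on H9 and the charge on C9, all at the transition state. We turn to the receiving carbon and write both values on the board: C2 carries a charge of -0.22 e on C2 at the transition state of the one-five hydrogen shift to Z-alkene path, and C6 carries a charge of -0.37 e on C6 at the transition state of the one-seven hydrogen shift to EZ-alkenes path.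

Now the two sides of each reaction, products against reactant. The reaction energy in electronic energy between the separate, relaxed molecules of the two sides at ωB97M-V/def2-TZVP//B3LYP-D3(BJ)/def2-SVP in the gas phase on the one-five hydrogen shift to Z-alkene path, 1.6 kcal/mol, is higher than that on the one-seven hydrogen shift to EZ-alkenes path, -1.8 kcal/mol.

One final look at the barriers, taken with the method that built the geometries: the barrier in electronic energy above the reactant at its lowest located minimum at B3LYP-D3(BJ)/def2-SVP in the gas phase on the one-five hydrogen shift to Z-alkene path, 39.5 kcal/mol, is higher than that on the one-seven hydrogen shift to EZ-alkenes path, 21.7 kcal/mol.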